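`C[O:9][C:7]Cl.C[Si](C)(C)C[SiH3:5]`

Three bonds have to change here: C7-Si5 and C7-H5 have to be made, Si5-H5 has to be broken, and you can read all three off the reaction as drawn, `C[O:9][C:7]Cl.C[Si](C)(C)C[SiH3:5]>>C[Si](C)(C)C[SiH2:5][C@H:7](Cl)[O:9]C`. The step drawn here, read from left to right, is an insertion of a singlet carbene into the Si-H bond of a hydrosilane. What are you looking at on the left? The first molecule, `C[O:9][C:7]Cl`, is chloromethoxycarbene; its carbene carbon is C7, which carries no hydrogen as drawn. The second, `C[Si](C)(C)C[SiH3:5]`, is the hydrosilane: Si5 carries three hydrogens, H5 among them, and a methylene group links it to a trimethylsilyl group. Which atoms react? From the carbene, C7 alone; from the hydrosilane, Si5 and H5. And on the right? You find one molecule, `C[O:9][C@@H:7](Cl)[SiH2:5]C[Si](C)(C)C`. Which bonds are new there? C7-Si5 is a new bond, joining the carbene carbon to the silicon of the hydrosilane, and C7-H5 is a new bond too, placing on C7 the hydrogen that Si5 held on the left. What is gone? Si5-H5 is lost, leaving two hydrogens on Si5. Now count the bonds at C7: you find two on the left and four on the right, and the four groups on C7 are all different. The product is drawn with one configuration at this new stereocentre. No atom bears a formal charge in any of the three structures.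

Both reaction energies are differences between the separate, relaxed molecules of the two sides, product side less reactant side; the geometries, the harmonic frequencies and the energies all come from one level, B3LYP-D3(BJ)/def2-SVP in the gas phase; in this class two molecules become one; the free energies refer to 298.15 K and to ideal gases at 1 atm each; by the entropy term is meant minus the temperature times the step's change of entropy: plus where entropy falls, minus where it rises. This step's reaction energy is -63.6 kcal/mol in electronic energy and -46.3 kcal/mol in free energy: a correction of +17.3 kcal/mol. Two molecules end as one, so free motion has turned into vibration: the entropy term alone comes to +13.0 kcal/mol; zero-point energy and thermal enthalpy make up the other +4.3 kcal/mol of the correction. Whatever the class, over 30,148 computed steps in which two molecules become one, the largest with 28 non-hydrogen atoms, the median correction is +18.1 kcal/mol, four in five from +16.0 kcal/mol to +19.8 kcal/mol; so the rule by the count of molecules reads, for a step of no known class: its electronic reaction energy plus 18.1 kcal/mol, with 2.1 kcal/mol as the margin. That margin comes from the classes counted, most of them cycloadditions, and does not hold for every class: many steps that join two molecules add only about 15 kcal/mol. Narrowed to this class (41 counted steps) the median correction is +16.6 kcal/mol and four in five fall between +15.4 kcal/mol and +18.3 kcal/mol; this step's own correction lies inside that range. For a further step of the class: add 16.6 kcal/mol to its electronic reaction energy to obtain the one in free energy; margin 1.7 kcal/mol, and at least four in five of the counted corrections lie that near the median; what the margin covers is the correction's spread, not the error of a reaction energy. For this step the estimate by the count of molecules is -45.5 kcal/mol, the computed value -46.3 kcal/mol: 0.8 kcal/mol away, inside the count's margin of 2.1 kcal/mol. With the class's median instead, -63.6 kcal/mol plus 16.6 kcal/mol makes -47.0 kcal/mol, 0.7 kcal/mol away from the computed -46.3 kcal/mol, inside the class's margin of 1.7 kcal/mol; the nearer estimate is the class's.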